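Looking at `COC(=O)[N-:5][N+:4](C)=[CH2:1].NC(=O)[CH:3]=[CH2:7]>>COC(=O)[N:5]1[N:4](C)[CH2:1][C@@H:3](C(N)=O)[CH2:7]1`, I see a methoxycarbonyl group on N5, the nitrogen with the formal minus charge, and a methyl group on N4, the nitrogen with the formal plus charge; C1, bonded to N4, is a plain methylene end, and on the other partner a carbamoyl group sits on C3, while C7 is a plain methylene end.

The step drawn here, read from left to right, is a 1,3-dipolar cycloaddition of an azomethine imine to an alkene.

The dipole is a small open-chain molecule: N5 and N4 are joined by a single bond as drawn, and N4 carries a double bond to C1. The alkene is acrylamide, with its double bond between C3 and C7. The product side is one neutral molecule. It contains a saturated five-membered ring made of two neighbouring nitrogens and three carbons. The new bonds are C1-C3 and N5-C7. C1-N4 drops to a single bond, and C3-C7 drops to a single bond. The formal charges on N4 and N5 are gone from the product as drawn. The carbamoyl group ends up on the ring carbon bonded to C1, and the unsubstituted C7 sits on N5. C3 now has four different groups around it, namely a hydrogen, the carbamoyl group, C1 and C7, and the drawing gives it one fixed configuration.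

The geometries come from B3LYP-D3(BJ)/def2-SVP and stay the same at both levels; the comparison is of electronic energies in the gas phase; a reaction energy is the difference between the separate, relaxed molecules of the two sides.

The reaction energy of this step is -51.1 kcal/mol at B3LYP-D3(BJ)/def2-SVP, -42.3 kcal/mol at B3LYP-D3(BJ)/def2-TZVP, a shift of +8.8 kcal/mol.

Among the 238 steps counted for this class, the median shift is +8.8 kcal/mol and eight of ten fall between +8.0 kcal/mol and +10.1 kcal/mol; this step is among those counted and lies inside that span.

For a further step of this class, add 8.8 kcal/mol to its reaction energy at B3LYP-D3(BJ)/def2-SVP to estimate the one at B3LYP-D3(BJ)/def2-TZVP, allowing 1.3 kcal/mol, as far as that span reaches from the median; it is the shift's spread that the margin measures: how near either level comes to the true value is another matter.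

Worked on this step, -51.1 kcal/mol plus 8.8 kcal/mol makes -42.3 kcal/mol: the value at B3LYP-D3(BJ)/def2-TZVP, to the tenth. This step's reaction energy is better taken from ωB97M-V/def2-TZVP, which on the same geometries gives -53.1 kcal/mol.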